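Which groups sit on the reacting atoms of this step, `COC(=O)c1ccc([C:5]2=[C:2](C#N)[C@@H:7]3O[C@H:1]2[CH:8]=[CH:4]3)cc1>>COC(=O)c1ccc(-[c:5]2[c:2](C#N)[cH:7]o[cH:1]2)cc1.[CH:4]#[CH:8]`? C5 carries a benzene ring with a methyl ester group at its para position. C2, its neighbour, carries the cyano group, and a double bond joins the two. C1, C7, C8 and C4 each carry one hydrogen and no other group.

How are these atoms tied together? C1 and C7 are the two bridgeheads of a bicyclic skeleton, and three bridges run between them. The oxygen atom is the one-atom bridge. C5 and C2 form a two-carbon bridge that holds a double bond and both substituents. C8 and C4 form the other two-carbon bridge, which holds a double bond and hydrogens alone. C1 is bonded to C5 and C8; C7 is bonded to C2 and C4. The carbons of the skeleton make a six-membered ring, and the oxygen with C1, C5, C2 and C7 makes a five-membered ring.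

What must change to reach the products? The right side holds the furan `COC(=O)c1ccc(-[c:5]2[cH:1]o[cH:7][c:2]2C#N)cc1` and acetylene, `[CH:4]#[CH:8]`. The furan ring is the five-membered ring of the skeleton: the oxygen keeps its bonds to C1 and C7, and the aryl and cyano substituents stay on C5 and C2. The C8-C4 unit has to leave, so C7-C4 breaks and C1-C8 breaks: two bonds break and none forms. Inside the furan ring C7-C2 rises to a double bond, C5-C1 rises to a double bond, and C2-C5 drops to a single bond. C8-C4 rises to a triple bond in the acetylene. Read from right to left, the step is a cycloaddition of acetylene across C1 and C7 of the furan.

How high is the saddle point between the two sides?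

Energies are electronic, at B3LYP-D3(BJ)/def2-SVP; the barrier is counted from the minimum at the reactant end of the path; each number in a solvent rests on single points at the gas-phase geometries and is set against the gas phase; 0.5 kcal/mol or less counts as about the same. For the departure of acetylene, the calculation finds a barrier of 39.9 kcal/mol in the gas phase. In acetonitrile the conductor-like model lowers the barrier by 0.1 kcal/mol and SMD raises it by 1.3 kcal/mol: the first counts as about the same as in the gas phase. In toluene the conductor-like model leaves the barrier unchanged to the tenth of a kcal/mol and SMD raises it by 1.6 kcal/mol: the first counts as about the same as in the gas phase. Between the two solvents in the conductor-like model the barrier differs by 0.1 kcal/mol, which counts as about the same.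

The charges are IAO charges. The labelled atoms are the carbons C1, C7, C2, C5, C8 and C4 of the bicyclic skeleton as drawn: C7-C4 breaks, C1-C8 breaks, C7-C2 rises to a double bond, C5-C1 rises to a double bond, C2-C5 drops to a single bond and C8-C4 rises to a triple bond. At the transition state the labelled atoms bear about as much charge, signs aside, as at the reactant end of the path. In every 100 steps computed alike whose labelled atoms bear about as much charge, signs aside, at the transition state, acetonitrile in the conductor-like model lowers the barrier in 46, raises it in 18 and leaves it about the same in 36: this step belongs to the 36 with about the same barrier; in SMD acetonitrile raises this step's barrier.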